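The bonds to be made and broken in `CC(C)[C:6]1=[C:8](C(C)(C)C)[O:2][C:1](=[O:5])[C:3]1=[O:10]>>CC(C)[C:6]([C:8](C(C)(C)C)=[O:2])=[C:3]=[O:10].[C-:1]#[O+:5]` can be counted from the drawing: none forms, while O2-C1 and C1-C3 break. Both of them end at C1, the carbon that carries O5. The reactant `CC(C)[C:6]1=[C:8](C(C)(C)C)[O:2][C:1](=[O:5])[C:3]1=[O:10]` is a ring of five atoms: O2, C1, C3, C6 and C8. C1 and C3 are neighbouring carbonyl carbons: C1 bears O5 and is bonded to the ring oxygen O2, and C3 bears O10 and is bonded to C6. C6 carries the isopropyl group, C8 carries the tert-butyl group, and C6-C8 is the double bond of the ring. Cutting the two bonds at C1 takes C1 and O5 out of the ring as one unit, and that unit is carbon monoxide, `[C-:1]#[O+:5]`. C1-O5 rises to a triple bond. The atoms C3, C6, C8 and O2 stay behind as an open chain, and each end of that chain has lost a partner. At one end the oxygen O2 is left with C8 alone, and O2-C8 rises to a double bond. C6-C8 drops to a single bond. At the other end C3 is left with C6 and O10, and C3-C6 rises to a double bond. C3-O10 is drawn double on both sides. C3 is now the central carbon of a ketene. The open-chain product `CC(C)[C:6](=[C:3]=[O:10])[C:8](=[O:2])C(C)(C)C` holds a ketone at C8, bonded to the ketene carbon C6. One molecule enters, and two leave.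

Each number in a solvent rests on single points at the gas-phase geometries, in electronic energy at B3LYP-D3(BJ)/def2-SVP, and is set against the gas phase; the barrier is counted from the minimum at the reactant end of the path; up to 0.5 kcal/mol counts as about the same. The calculation finds a barrier of 34.6 kcal/mol in the gas phase for this fragmentation. The conductor-like model raises the barrier by 3.3 kcal/mol in acetonitrile and raises it by 1.8 kcal/mol in toluene. SMD raises the barrier by 4.4 kcal/mol in acetonitrile and raises it by 2.7 kcal/mol in toluene. The two continuum models part most for acetonitrile: SMD gives a barrier 1.1 kcal/mol higher than the conductor-like model. O5 stays on C1 in both drawings. The charges are IAO charges. The labelled atoms are the ring atoms as drawn, O2, C1, C3, C6 and C8, with the two carbonyl oxygens O5 and O10; at them O2-C1 and C1-C3 break, O2-C8 and C3-C6 rise to double bonds, C6-C8 drops to a single bond and C1-O5 rises to a triple bond, while C3-O10 is drawn double on both sides. At the transition state the labelled atoms bear about as much charge, signs aside, as at the reactant end of the path. In every 100 steps computed alike whose labelled atoms bear about as much charge, signs aside, at the transition state, acetonitrile in the conductor-like model lowers the barrier in 46, raises it in 18 and leaves it about the same in 36: this step belongs to the 18 with the higher barrier; in SMD acetonitrile raises this step's barrier.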